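Notes on this one, groups at the reacting atoms first, straight off the drawing: `C[C:6](CO)=[CH2:2].C[C:8](=[O:4])[O:10][OH:9]>>C[C@@:6]1(CO)[CH2:2][O:9]1.C[C:8]([OH:4])=[O:10]`. The step drawn here, read from left to right, is an epoxidation of an alkene by a peracid (the Prilezhaev reaction).

C6, the inner alkene carbon, carries a methyl group and a hydroxymethyl group and has no hydrogen. C2, the outer end, is a plain methylene with two hydrogens, so every substituent of the alkene stands on C6. The hydroxyl oxygen sits one carbon away from C6, has no label, and is drawn unchanged on both sides.

The oxidant is peracetic acid. C8 carries a methyl group, the carbonyl oxygen O4 and the peroxy oxygen O10. O10 is bonded to O9, the end oxygen, and O9 bears H9.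

Now the bond changes. O9 is the atom handed over to the alkene. The O9-O10 bond breaks, and the O9-H9 bond breaks. C2-O9 forms and C6-O9 forms, while the C2-C6 double bond drops to a single bond. H9 passes to the carbonyl oxygen: H9-O4 forms. On the acid side, C8-O4 drops to a single bond and O10-C8 rises to a double bond.

New in the alkene-derived product is a three-membered ring of C2, C6 and O9, an epoxide. C6 now bears the methyl group, the hydroxymethyl group, C2 and O9, and it is drawn as a stereocentre with one configuration. C2 bears its two hydrogens, C6 and O9. The other product is acetic acid.

Barriers from the separated molecules, in electronic energy, in the gas phase, on geometries optimised at B3LYP-D3(BJ)/def2-SVP. +12.9 kcal/mol: by so much this step's barrier moves from B3LYP-D3(BJ)/def2-SVP, 7.0 kcal/mol, to ωB97M-V/def2-TZVP, 19.9 kcal/mol. In its class, 149 steps computed alike, the same change comes to +12.4 kcal/mol in the median and to between +10.9 kcal/mol and +13.4 kcal/mol in eight of ten: this step lies inside that span. A next step of this class computed alike: its barrier at B3LYP-D3(BJ)/def2-SVP plus the class's median, give or take 1.5 kcal/mol, is what to expect at ωB97M-V/def2-TZVP: it held in eight of ten or more of these steps. For this step the sum is 19.4 kcal/mol and the barrier at ωB97M-V/def2-TZVP 19.9 kcal/mol: 0.5 kcal/mol apart, within the allowance.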